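The 2-fluorophenyl member: `Fc1ccccc1[C:4]#[N+:8][S-:9].C[C:3]#[C:6]Br>>C[c:3]1[s:9][n:8][c:4](-c2ccccc2F)[c:6]1Br`

The pentafluorophenyl member: `Fc1c(F)c(F)c([C:4]#[N+:8][S-:9])c(F)c1F.C[C:3]#[C:6]Br>>C[c:3]1[s:9][n:8][c:4](-c2c(F)c(F)c(F)c(F)c2F)[c:6]1Br`

As drawn, from left to right, either reaction is a 1,3-dipolar cycloaddition of a nitrile sulfide to an alkyne.

The 2-fluorophenyl member and the pentafluorophenyl member share one alkyne, `C[C:3]#[C:6]Br`, with a methyl group on C3 and a bromine atom on C6. They also share the reacting chain of the nitrile sulfide: C4-N8 is drawn as a triple bond, N8 carries the formal positive charge and S9 the formal negative charge. Two bonds form in each reaction: C4-C6 joins the nitrile carbon to the bromine-bearing alkyne carbon, and S9-C3 joins the sulfur to the methyl-bearing alkyne carbon. As drawn, neither reaction breaks a bond; C4-N8 and C6-C3, triple bonds in the reactants, become ring bonds of the product.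

The one group that is changed is the aryl group on C4, an atom that gains a bond. In the 2-fluorophenyl member it is a phenyl ring with one fluorine, on a ring carbon next to the carbon bonded to C4. In the pentafluorophenyl member, all five of those outer ring carbons carry fluorine. The ring carbon bonded to C4 carries none in either member, so every fluorine stands further off from the reacting atoms.

Each product is an isothiazole, a five-membered ring holding sulfur and nitrogen bonded to each other. Its ring atoms run S9, N8, C4, C6, C3, and the substituents stay on the atoms that carried them.

Both kinds of energy rest on the geometries computed at B3LYP-D3(BJ)/def2-SVP, and the harmonic frequencies are computed there too; a gap is called only where it is larger than 1.0 kcal/mol; the two barriers have the same kind of zero: the separated molecules; the barriers are given at B3LYP-D3(BJ)/def2-SVP, in the gas phase, all of them; the free energies are for 298.15 K, each molecule taken as an ideal gas at 1 atm; two freely moving molecules have become one body at the saddle point, which trades translation and rotation for vibration, and the free energy counts this trade where the electronic energy does not.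

The 2-fluorophenyl member comes to a barrier of 8.8 kcal/mol in electronic energy, the pentafluorophenyl member to one of 7.6 kcal/mol: the pentafluorophenyl member has the lower barrier, by 1.2 kcal/mol.

In free energy the barrier is 20.6 kcal/mol for the 2-fluorophenyl member and 18.5 kcal/mol for the pentafluorophenyl member; the pentafluorophenyl member's is the lower by 2.1 kcal/mol.

Going from electronic energy to free energy, the barrier of the 2-fluorophenyl member moves by +11.8 kcal/mol, that of the pentafluorophenyl member by +10.9 kcal/mol: the gap (the pentafluorophenyl member's barrier less the 2-fluorophenyl member's) goes from -1.2 kcal/mol to -2.1 kcal/mol and so moves by 0.9 kcal/mol.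

Across 312 counted pairs of 247 reactions in this class, by size, the median move is 11.5 kcal/mol for a barrier and 0.4 kcal/mol for a gap, and eight gaps of ten move by 1.0 kcal/mol or less; the order that is called in electronic energy, in 99 pairs, stands in free energy in 73, is turned round in none and is too close to call in 26; the count takes in this pair too.

Should a further pair of this class come up, the estimate of the gap in free energy is the gap in electronic energy, to within 1.0 kcal/mol in eight cases of ten; a single barrier is another matter: its median move, 11.5 kcal/mol, is at least twice the gap's, 0.4 kcal/mol; the 1.0 kcal/mol comes from the spread of the gaps' moves and says nothing of the error of the harmonic treatment.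

This pair's gap moves by 0.9 kcal/mol, within the allowance of 1.0 kcal/mol; and the order stands: the lower barrier is the pentafluorophenyl member's in electronic energy and in free energy.

How often such an estimate holds was counted on some computed cases of the class; for further cases it may hold less often.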